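`CO/[C:5]([CH:6]=[CH2:8])=[CH:9]\CCC/[CH:3]=[CH:1]/C(F)(F)F`

Reading the drawing first. C5 carries a methoxy group and sits next to C9 and C6. C8 is a bare methylene end. C1 carries a trifluoromethyl group and is double-bonded to C3. A chain of three methylene carbons ties C3 back to C9, so both ends of that chain sit on reacting carbons.

The step as drawn: `CO/[C:5]([CH:6]=[CH2:8])=[CH:9]\CCC/[CH:3]=[CH:1]/C(F)(F)F>>CO[C:5]1=[CH:6][CH2:8][C@H:1](C(F)(F)F)[C@H:3]2CCC[C@@H:9]12`.

The step drawn here, read from left to right, is an intramolecular Diels-Alder reaction.

Two bonds form, C8-C1 and C9-C3. C5-C9, C8-C6 and C1-C3 each drop to a single bond, and C6-C5 rises to a double bond, which leaves the methoxy group on a double bond in the new ring. In the drawn product a five-membered ring shares a bond with a six-membered ring. The ring fusion at the saddle point is cis.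

What would one guess from this alone? The forecaster reasoned that the methoxy group on C5 would concentrate electron density on C9. It reasoned that the trifluoromethyl group would leave C3 as the most electron-poor carbon of the C3-C1 double bond. From that pairing one would expect C9-C3 to change before C8-C1, and the forecaster thought the tether would reinforce that bias. The forecaster expected no discrete intermediate, and both bonds should form across a single transition state in one stage. The transition state should be central. The forecaster reasoned that the two groups would pull the barrier down and that the cost of the tether would push it back up.

Now the calculation. Unless something else is named, an energy here is an electronic energy at B3LYP-D3(BJ)/def2-SVP in the gas phase, and a barrier is counted from the minimum at the reactant end of the path. The bond orders are of Wiberg's kind, in the IAO basis.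

Where does the transition state lie? The transition state lies at 45% of the stretch of the path in which the bonds change. The bonds to watch are C8-C1 and C9-C3, and 45% into the stretch of the path in which the bonds change, the electronic energy at B3LYP-D3(BJ)/def2-SVP in the gas phase stands at 19.8 kcal/mol above the minimum at the reactant end of the path; C8-C1 is 2.34 Å long (bond order 0.31), C9-C3 is 2.23 Å long (0.34). The blind forecast that the transition state would be central does not hold: judged by how far the bond changes have come, the transition state is early.

How high is the climb? The calculation puts it at a barrier of 19.8 kcal/mol in electronic energy above the minimum at the reactant end of the path at B3LYP-D3(BJ)/def2-SVP in the gas phase. Beside that stands a barrier of 24.0 kcal/mol in electronic energy above the minimum at the reactant end of the path at ωB97M-V/def2-TZVP//B3LYP-D3(BJ)/def2-SVP in the gas phase. Regarding the height, the blind forecast of 22.0 kcal/mol for the barrier in electronic energy above the minimum at the reactant end of the path at B3LYP-D3(BJ)/def2-SVP in the gas phase lies 2.2 kcal/mol over the calculated value.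

In what sequence do C9-C3 and C8-C1 change? The blind forecast that C9-C3 would change before C8-C1 along the path stays open: the calculation does not settle it. C9-C3 reaches half of its change at 55% of the stretch of the path in which the bonds change, and C8-C1 reaches half of its change at 57% of that stretch.

How many stages does the path run in? The blind forecast that the path would run in one stage holds: along the path the bonds change in one stage.

Then C8-C1 and C9-C3 once more: 98% into the stretch of the path in which the bonds change, the electronic energy at B3LYP-D3(BJ)/def2-SVP in the gas phase stands at 21.3 kcal/mol below the minimum at the reactant end of the path; C8-C1 is 1.70 Å long (bond order 0.92), C9-C3 is 1.66 Å long (0.92). At 98% of that stretch the path is not yet at its end: the energy there lies 19.1 kcal/mol above the minimum at the product end of the path. The whole step has a reaction energy in electronic energy between the minima at the two ends of the path at B3LYP-D3(BJ)/def2-SVP in the gas phase that comes to -40.4 kcal/mol.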